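On the reactant side stand two molecules: a propene chain with an amino group on one alkene carbon and a methyl group on the other, and isocyanic acid, whose central carbon is doubly bonded to both nitrogen and oxygen. The whole change is `C/[CH:8]=[CH:5]\N.N=[C:1]=[O:6]>>[H]/N=[C:1]1/[O:6][CH:8](C)[CH:5]1N`. C5-C1 forms and C8-O6 forms, which closes a ring of four atoms bearing an imine outside the ring. For the alkene and the isocyanic acid, the reactant end of the path is one complex in which the two partners lie side by side.

Bond by bond, the Wiberg order (IAO basis, at B3LYP-D3(BJ)/def2-SVP) at the reactant end of the path, then at the transition state, then at the product end: C5-C1 0.00, 0.57, 0.93; C8-O6 0.00, 0.20, 0.90; C5-C8 1.85, 1.21, 0.95; C1-O6 1.86, 1.47, 1.04. C5 is the alkene carbon that carries the amino group and C1 is the central carbon of isocyanic acid; of the bonds that form or break, C5-C1, which forms, has come furthest at the transition state, 62% of its change in bond order, and C8-O6, which forms, least, 22%. A synchronicity of 1 would mean that the bonds that form or break (C5-C1 and C8-O6) have all gone through the same share of their change in bond order at the transition state; it is 0.52, and the bonds that only change their order are not counted in it.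

In e, and once more in the order reactant end of the path, transition state, product end, the labelled atoms bear these IAO charges, at B3LYP-D3(BJ)/def2-SVP: C5 -0.06, -0.13, -0.06; C8 -0.19, 0.12, 0.10; O6 -0.38, -0.51, -0.36; C1 0.49, 0.43, 0.32. O6 is the oxygen of isocyanic acid, bonded to C1 at the start and ending as the ring oxygen between C1 and C8; O6 is more negative at the transition state than at either end of the path: by 0.13 e than at the reactant end, by 0.15 e than at the product end. C8 is the alkene carbon that carries the methyl group, and it ends bonded to the ring oxygen; the largest shift toward positive charge among the labelled atoms on the way to the transition state is C8's: 0.31 e. Added up over the changing bonds that end at one atom, the Wiberg orders at the reactant end of the path, at the transition state and at the product end come to: O6 (C8-O6 and C1-O6): 1.86, 1.67, 1.94, lowest at the transition state; C8 (C8-O6 and C5-C8): 1.85, 1.41, 1.85, lowest at the transition state. Where a labelled atom with two or more changing bonds is more negative at the transition state than at either end of the path, the sum of these bonds' orders is lowest at the transition state, by 0.10 or more against both ends, in 95 of every 100 such atoms in the steps computed for this set as this one was, neither lowest nor highest by that much in 5, and highest in 0; O6 belongs to the 95 with the lowest sum at the transition state.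

For closing the four-membered ring through C5-C1 and C8-O6, the calculation gives a barrier of 54.6 kcal/mol in electronic energy above the separated molecules at ωB97M-V/def2-TZVP//B3LYP-D3(BJ)/def2-SVP in the gas phase.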